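`COC(=O)[C@H]1[C@H](C(C)=O)[C@@H:4]2[CH:7]=[N:6][C@@:1]1(C)[N:2]=[N:8]2>>COC(=O)[C@H]1[C@H](C(C)=O)[CH:4]=[CH:7][N:6]=[C:1]1C.[N:8]#[N:2]`

`CC[C@@H]1[C@@H](C(=O)OC)[C@:1]2(C)[N:6]=[CH:7][C@H:4]1[N:8]=[N:2]2>>CC[C@@H]1[C@@H](C(=O)OC)[C:1](C)=[N:6][CH:7]=[CH:4]1.[N:8]#[N:2]`

One class holds both reactions shown: taken from left to right as drawn, either one is a retro-Diels-Alder loss of dinitrogen from the bridged adduct of an azine and an alkene or allene.

One substituent separates the two structures: the acetyl member bears an acetyl group at the ring position where the ethyl member bears an ethyl group. The atom labels are the same in both members, and the bond changes are the same in both. On the left-hand side of each reaction stands one bridged molecule. Its bridgehead carbons are C1 and C4, and three bridges join them: N2 and N8 form one, C7 and N6 another, and two saturated ring carbons the third. On the right-hand side stand two separate molecules. One is dinitrogen, made up of N2 and N8. The other holds a six-membered ring with one nitrogen atom. C1-N2 and N8-C4 are lost. C1-N6 rises to a double bond, and C4-C7 rises to a double bond. C7-N6 drops to a single bond. N2-N8 rises to a triple bond. The changed group stands on the saturated ring carbon bonded to C4, and the ester group stands on the saturated ring carbon bonded to C1. The changed group therefore sits next to an atom whose bonds change, and on neither side on such an atom. On the right-hand side its ring carbon remains bonded to C4, now one end of the C4-C7 double bond.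

Lower means further towards the negative; at 1.0 kcal/mol or less apart, two reaction energies are too close to call; neither the kind of energy nor the medium changes: each number is an electronic reaction energy in the gas phase; structures are not part of the comparison: reactants and products are those optimised at B3LYP-D3(BJ)/def2-SVP for both levels; right-hand side less left-hand side, taken between the separate, relaxed molecules of the two sides: that is either member's reaction energy.

At B3LYP-D3(BJ)/def2-SVP the acetyl member shows a reaction energy of -33.7 kcal/mol, the ethyl member one of -31.7 kcal/mol: the acetyl member is lower in reaction energy by 2.0 kcal/mol.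

For the reaction energy at B3LYP-D3(BJ)/def2-TZVP the calculation returns -39.5 kcal/mol for the acetyl member and -37.2 kcal/mol for the ethyl member; the difference comes to 2.3 kcal/mol, and the lower value belongs to the acetyl member.

On paper, the ethyl member's reaction forwards and the acetyl member's backwards add up to an exchange, whose energy is the ethyl member's reaction energy less the acetyl member's.

The shifts from B3LYP-D3(BJ)/def2-SVP to B3LYP-D3(BJ)/def2-TZVP are -5.8 kcal/mol (the acetyl member) and -5.5 kcal/mol (the ethyl member): the difference goes from +2.0 kcal/mol to +2.3 kcal/mol, a change of 0.3 kcal/mol.

For this class the count runs over 416 pairs, which draw on 385 reactions: one reaction energy shifts by 5.7 kcal/mol and a pair's difference by 0.2 kcal/mol (median sizes); in eight pairs out of ten the difference changes by 0.5 kcal/mol at most; 191 pairs can be ranked at B3LYP-D3(BJ)/def2-SVP, and at B3LYP-D3(BJ)/def2-TZVP the ranking is unchanged in 182, reversed in none and lost, as too close, in 9; this pair was itself counted for the class.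

On a further pair from this class, take the difference at B3LYP-D3(BJ)/def2-TZVP to be its value at B3LYP-D3(BJ)/def2-SVP: within 0.5 kcal/mol of that value eight times out of ten; the lower member stays the lower in 182 of 191 pairs that can be ranked; for a single reaction energy the median shift is 5.7 kcal/mol: at least twice a difference's 0.2 kcal/mol; whether either level is right in itself, these counts do not say.

The rule, applied to this pair, misses by 0.3 kcal/mol, within the 0.5 kcal/mol allowed; the ranking is the same both times: the acetyl member lies lower at B3LYP-D3(BJ)/def2-SVP and at B3LYP-D3(BJ)/def2-TZVP.

How often such an estimate holds was counted on some computed cases of the class; for further cases it may hold less often.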